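We begin at the reactant end of the path, with the whole reaction written across the board: `[CH:9]#[N+:4][CH2-:2].COc1ccc(C[C:8]#[CH:3])cc1>>COc1ccc(C[C:8]2=[CH:3][CH:9]=[N:4][CH2:2]2)cc1`. On the left stands `[CH:9]#[N+:4][CH2-:2]`, and we read it atom by atom. C9 carries one hydrogen and is joined to N4 by a triple bond. N4 bears the formal positive charge and is joined by a single bond to C2, the methylene end, which bears the formal negative charge. Beside it stands `[CH:3]#[C:8]Cc1ccc(OC)cc1`. Here C3 is the terminal alkyne carbon with its hydrogen, and C8 is the inner alkyne carbon, joined to a methylene group that links it to a benzene ring with a methoxy group in the para position.

On the right of the arrow we have `COc1ccc(C[C:8]2=[CH:3][CH:9]=[N:4][CH2:2]2)cc1`. The labels give us the pairing: C9 goes to C3, and C2 goes to C8. Two bonds form, C9-C3 and C2-C8. The drawn product holds a five-membered ring. Walking round it, we meet C8, C3, C9, N4 and C2, and then C8 again. As drawn, C8 and C3 are joined by a double bond, and so are C9 and N4, and the formal charges are gone.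

The step drawn here, read from left to right, is a 1,3-dipolar cycloaddition of a nitrile ylide to an alkyne.

Now we walk along the path, and we put our conventions on the board. For the energies, barriers are counted from the complex of the two partners; unless something else is named they are given in electronic energy, in the gas phase, at B3LYP-D3(BJ)/def2-SVP. For the bonds, by bond order is meant the Wiberg bond order in the IAO basis.

Our eyes go to C9-C3 and C2-C8. At 25% of the stretch of the path in which the bonds change the electronic energy at B3LYP-D3(BJ)/def2-SVP in the gas phase is 11.9 kcal/mol above the complex of the two partners, with C9-C3 at 2.44 Å (bond order 0.22), C2-C8 at 2.47 Å (0.20).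

Where does the transition state lie on the path? The transition state comes at 26% of the stretch of the path in which the bonds change.

How high is the climb to that transition state? The calculation gives a barrier of 11.9 kcal/mol in electronic energy above the complex of the two partners at B3LYP-D3(BJ)/def2-SVP in the gas phase, and beside it stands a barrier of 13.6 kcal/mol in electronic energy above the complex of the two partners at ωB97M-V/def2-TZVP//B3LYP-D3(BJ)/def2-SVP in the gas phase.

How far have the two forming bonds come at the transition state? The two forming bonds have made 21% of their change in bond order at the transition state, on average: by that measure (under 40% early, over 60% late) it is early; where it lies on the way, in per cent of the stretch, is another measure.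

Do C2-C8 and C9-C3 change together, or does one go after the other? Along the path C2-C8 and C9-C3 change together. Along the path the bonds change in one stage.

Then we read C9-C3 and C2-C8 again. At 98% of the stretch of the path in which the bonds change the electronic energy at B3LYP-D3(BJ)/def2-SVP in the gas phase is 75.6 kcal/mol below the complex of the two partners, with C9-C3 at 1.61 Å (bond order 1.03), C2-C8 at 1.63 Å (0.96). At 98% of that stretch the path is not yet at its end: the energy there lies 12.5 kcal/mol above the minimum at the product end of the path. For the path as a whole the calculation gives a reaction energy in electronic energy between the minima at the two ends of the path at B3LYP-D3(BJ)/def2-SVP in the gas phase that comes to -88.1 kcal/mol.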